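Begin with what the forecaster could see, and what it could not. You have the same view it had: the two structures and the bonds that change, with the level and the medium named, and no number of the calculation in sight. Here is the step: `[N-]=[N+:5]=[N-:3].CO[C:4](=O)[C:2](SC)=[CH2:9]>>CO/[C:4]([O-])=[C:2](\SC)[CH2:9][N:3]=[N+:5]=[N-]`. The step drawn here, read from left to right, is a conjugate addition to an unsaturated carbonyl compound. Partner A is `[N-]=[N+:5]=[N-:3]`, which bears N3 and N5, and partner B is `[CH2:9]=[C:2](SC)[C:4](=O)OC`, which bears C2, C4 and C9.

Read the drawing with me. What joins what? N3, a terminal nitrogen of partner A, bonds to C9, the methylene end of partner B, so N3-C9 forms. On the left, C9 is doubly bonded to C2, and C2 also carries the sulfur of the methylthio group and C4, the carbon of the ester group. On the right, C9-C2 drops to a single bond and C2-C4 rises to a double bond. The oxygen that was doubly bonded to C4 now carries a negative charge.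

What would you reason from this alone? The forecaster reasoned that the ester group on C2 pulled electron density from C9 through the double bond, which would make C9 the electrophilic site. It reasoned that partner A was a soft, weakly basic, delocalized anion, and, mistakenly, that it would be a nucleophile of limited power; azide is in fact a good nucleophile. The forecaster thought that a polar aprotic medium would leave partner A poorly solvated and reactive. The forecaster judged partner B only moderately activated, with a single ester group to serve it. The forecaster expected a real barrier above the complex of the two partners. The forecaster concluded that the step would release energy because the charge would pass from a small nitrogen framework onto a conjugated system of oxygen and carbon. It expected an early transition state for that reason, with the new bond still long, C9 only beginning to pyramidalize and the carbon-carbon double bond only slightly stretched.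

Now open the calculation. What stands at the top of the path? The saddle point has a single imaginary frequency of 328i cm-1, and along the path the bonds change in one stage. How high does it lie? For the energies, the setting, unless another is named: electronic energy with zero-point energy, M06-2X/def2-TZVP//B3LYP-D3(BJ)/ma-def2-SVP (with p functions on hydrogen), a conductor-like polarizable continuum model of dimethyl sulfoxide, with a barrier measured from the complex of the two partners; the geometries were optimised in that medium too. What does the medium do to the climb? The barrier, counted from the complex of the two partners, rises by 8.3 kcal/mol on the way from the gas phase into a conductor-like polarizable continuum model of dimethyl sulfoxide, at B3LYP-D3(BJ)/ma-def2-SVP (with p functions on hydrogen), both on the geometries optimised in a conductor-like polarizable continuum model of dimethyl sulfoxide, in electronic energy. Now the height itself. Level after level on the same structures (the saddle point and the minima on both sides, from B3LYP-D3(BJ)/ma-def2-SVP (with p functions on hydrogen)), the barrier in electronic energy with zero-point energy above the complex of the two partners in a conductor-like polarizable continuum model of dimethyl sulfoxide reads 9.8 kcal/mol at B3LYP-D3(BJ)/ma-def2-SVP (with p functions on hydrogen), 10.9 kcal/mol at B3LYP-D3(BJ)/def2-TZVP, 7.4 kcal/mol at PBE0-D3(BJ)/def2-TZVP, 10.5 kcal/mol at ωB97M-V/def2-TZVP and 9.9 kcal/mol at M06-2X/def2-TZVP. The blind forecast of 14.0 kcal/mol for the barrier in electronic energy with zero-point energy above the complex of the two partners at M06-2X/def2-TZVP//B3LYP-D3(BJ)/ma-def2-SVP (with p functions on hydrogen) in a conductor-like polarizable continuum model of dimethyl sulfoxide lies 4.1 kcal/mol over the calculated value.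

Turn from energy to geometry, and stay with the new bond. The optimised structures have an N3-C9 distance of 1.56 Å at the product end of the path and an N3-C9 distance of 1.81 Å at the transition state. The forecast of 2.25 Å for N3-C9 is 0.44 Å longer than the calculated value.

Which way does charge run between the partners? Start with the frontier orbitals: the gap from the HOMO of partner B to the LUMO of partner A at B3LYP-D3(BJ)/ma-def2-SVP (with p functions on hydrogen), 7.8 eV, is larger than the gap from the HOMO of partner A to the LUMO of partner B at B3LYP-D3(BJ)/ma-def2-SVP (with p functions on hydrogen), 3.7 eV. Bond orders are Wiberg bond orders in the IAO basis and charges are IAO charges, at B3LYP-D3(BJ)/ma-def2-SVP (with p functions on hydrogen). Partner A has given up 0.48 e of charge at the transition state, and partner B has taken up 0.48 e of charge at the transition state.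

How far have the bonds come at the top? The saddle point shows a bond order of 0.54 for N3-C9 at the transition state, and N3-C9 has covered 65% of the way to its product bond order. Beside it stand a bond order of 1.31 for C9-C2, a bond order of 1.21 for C2-C4 and a bond order of 1.72 for N3-N5. On the position of the saddle point along the path, the blind forecast that the transition state would be early does not hold: this is a late transition state.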